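What I look at first on a drawing like this is what hangs on the atoms that have to react. In `N#C[C:4]#[N+:3][N-:2]c1ccccc1` the reacting chain runs from C4 through N3 to N2: C4 carries a cyano group, N2 carries a phenyl ring, and N3 sits in the middle with the formal positive charge, while N2 has the formal negative charge. In `CN(C)[C:5]#[N:6]` the reacting unit is the triple bond between C5 and N6, with a dimethylamino group on C5 and no substituent on N6.

The drawn product is `CN(C)[c:5]1[n:2](-c2ccccc2)[n:3][c:4](C#N)[n:6]1`. Its new ring has five atoms. In that ring the cyano group is on C4, the phenyl ring on N2 and the dimethylamino group on C5, each on the atom where it started. As drawn, from left to right, this step is a 1,3-dipolar cycloaddition of a nitrile imine to a cyano group.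

Two bonds form, C4-N6 and N2-C5. So the carbon that holds the cyano group joins the nitrogen at the end of the triple bond, and the nitrogen that holds the phenyl ring joins the carbon that holds the dimethylamino group. C4-N3 and N6-C5 are drawn as triple bonds on the reactant side and are ring bonds on the product side.

For the numbers, energies are given in electronic energy at B3LYP-D3(BJ)/def2-SVP in the gas phase and a barrier is counted from the complex of the two partners, unless something else is named. For the bonds, bond orders are Wiberg bond orders in the IAO basis.

Where does the transition state lie? The transition state comes at 12% of the stretch of the path in which the bonds change. How high is it? The calculation gives a barrier of 6.9 kcal/mol above the complex of the two partners, in electronic energy at B3LYP-D3(BJ)/def2-SVP in the gas phase. Beside it stands a barrier of 7.1 kcal/mol above the complex of the two partners, in electronic energy at ωB97M-V/def2-TZVP//B3LYP-D3(BJ)/def2-SVP in the gas phase. Which of the two new bonds has come further at that transition state? At the transition state, N2-C5 is less advanced than C4-N6. And how far have the two got on average? At the transition state the two forming bonds stand, on average, at 14% of their change in bond order; under 40% counts as early and over 60% as late, so it is early; the per cent of the stretch measures something else, the place on the way.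

Now turn to C4 and N6, and to N2 and C5 beside them. At 26% of the stretch of the path in which the bonds change, the electronic energy at B3LYP-D3(BJ)/def2-SVP in the gas phase is 0.1 kcal/mol above the complex of the two partners, with C4-N6 at 1.68 Å (bond order 0.71), N2-C5 at 2.70 Å (0.12).

Do the two new bonds change together, or one after the other? Along the path N2-C5 lags behind C4-N6. In figures, C4-N6 has made half of its change by 23% of the stretch of the path in which the bonds change, and N2-C5 has made half of its change by 77% of that stretch. The path runs in two stages through a single transition state, with no minimum between them.

Now watch N2 and C5. At 99% of the stretch of the path in which the bonds change, the electronic energy at B3LYP-D3(BJ)/def2-SVP in the gas phase is 46.9 kcal/mol below the complex of the two partners, with C4-N6 at 1.36 Å (bond order 1.25), N2-C5 at 1.52 Å (1.07). The point at 99% of that stretch is not the path's end: its energy stands 25.8 kcal/mol above the minimum at the product end of the path. For the whole step the calculation arrives at a reaction energy that comes to -72.7 kcal/mol between the minima at the two ends of the path, in electronic energy at B3LYP-D3(BJ)/def2-SVP in the gas phase.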